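`[c:4]1([cH:2]ccc[c:1]1[F:5])-[c:3]1[n:8]cnc2[c:9]1[cH:7]c(c(c2C#N)C)C`

The part that moves is the bond C3-C4, which ties a fluorophenyl ring to the pyrimidine ring of a fused bicyclic core. Here is the whole molecule: `[c:4]1([cH:2]ccc[c:1]1[F:5])-[c:3]1[n:8]cnc2[c:9]1[cH:7]c(c(c2C#N)C)C`. No bond forms or breaks: this is the passage of two linked aromatic rings through one plane. The carbocycle of the core carries two methyl groups on neighbouring carbons, a nitrile on the carbon next to them, and H7 on the carbon bonded to C9. Around C3-C4, C9 belongs to a fused ring, N8 is bare, C1 bears a fluorine and C2 bears a hydrogen. Going through the plane brings C9 past C2 and N8 past C1. The neural network potential OrbMol v2 yielded both energies and geometries.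

The forecaster fixed on H2 on C2 pressed against the peri hydrogen H7, a contact judged much harsher than the ortho contact of a simple biaryl. On the other side F5 lay against the lone pair of N8, which was read as uncrowded, the nitrogen having no hydrogen, yet electrostatically repulsive. That repulsion also seemed to stop the phenyl ring from splaying away from H7 toward N8, as bending that way pushed the fluorine further into the lone pair. The forecaster therefore started from the unsubstituted phenyl analogue and added a share for the fluorine, while keeping the barrier well below that of a true hindered biaryl, as only one real clash existed. The methyl groups and the nitrile were dismissed as remote, acting through small electronic effects, and conjugation of the electron-poor ring with the phenyl ring was granted as slight help to the flat form. At the minimum, the peri contact and the fluorine repulsion were taken to twist the rings somewhat beyond the usual biaryl angle.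

Now the calculation. The potential was fitted to ωB97M-V in def2-TZVPD. Geometry first. The angle between the two ring planes goes from about 60° in the first minimum to 7° in the transition structure and to about 65° in the second minimum. The guess for the twist at the start, 55°, lay about 5° too narrow. At the transition state the torsion angle C9-C3-C4-C1 comes to 171°. Next, the contacts. Where C9 passes C2, the nearest approach is H7···H2 at 1.63 Å, and at the transition state, where N8 meets C1, N8···F5 is down to 2.51 Å. Now the atoms at the bond itself. The angle C3-C4-C2 moves from 121° in the first minimum to 124° in the transition state and to 121° in the second minimum. C3-C4 is 1.49 Å in the first minimum, 1.50 Å in the transition state and 1.49 Å in the second minimum. Energies come last in these notes. Values are gas-phase electronic energy, counted from the starting minimum, unless noted. The passage takes a climb of 13.2 kcal/mol in electronic energy to the saddle point and a barrier of 13.6 kcal/mol in free energy at 298 K, Grimme's treatment of low modes. The path was followed from a single starting conformer. The guess of 7.5 kcal/mol for the barrier in electronic energy proved 5.7 kcal/mol too low. Then the bookkeeping between the two ends. End minus start is 0.0 kcal/mol in electronic energy, too little to call one the lower, and in free energy at 298 K the end lies at 0.0 kcal/mol against the start. The passage with C9 facing C1 was not computed.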